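`C[CH:5]=[N+:8]=[N-:7].C[C:4]#[C:3]C>>C[C@@H:5]1[N:8]=[N:7][C:3](C)=[C:4]1C`

`CN(C)C(=O)[CH:5]=[N+:8]=[N-:7].C[C:4]#[C:3]C>>CN(C)C(=O)[C@@H:5]1[N:8]=[N:7][C:3](C)=[C:4]1C`

Each of the two reactions drawn here, read from left to right, is a 1,3-dipolar cycloaddition of a diazo compound to an alkyne.

The single change between the two structures is the group on C5: a methyl group in the methyl member, a dimethylcarbamoyl group in the dimethylcarbamoyl member. That second group is joined to C5 through its carbonyl carbon, which also bears the oxygen and a nitrogen with two methyl groups. It stands directly on an atom that gains a bond. Apart from this group, the diazo compounds are drawn alike: C5 carries one hydrogen and a double bond to N8, the nitrogen with the formal positive charge, and N8 carries a double bond to N7, the terminal nitrogen with the formal negative charge. The alkyne is the same in both reactions, a chain of four carbons with the triple bond between C3 and C4 and a methyl group on each of these two atoms. Two bonds form, C5-C4 and N7-C3, and no bond breaks as drawn. C5-N8 drops to a single bond, and C4-C3 drops to a double bond. Each product is a neutral five-membered ring of C5, N8, N7, C3 and C4, with a double bond between N7 and N8 and one between C3 and C4. C3 and C4 each keep their methyl group, and C5 is a stereocentre bearing hydrogen and the changed group.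

The geometries come from B3LYP-D3(BJ)/def2-SVP for both kinds of energy, the harmonic frequencies from the same level; the zero of both barriers is the separated molecules; the level and the medium stay the same throughout: B3LYP-D3(BJ)/def2-SVP, in the gas phase; a gap is called only where it is larger than 1.0 kcal/mol; the free energies are for 298.15 K, each molecule taken as an ideal gas at 1 atm; two freely moving molecules have become one body at the saddle point, which trades translation and rotation for vibration, and the free energy counts this trade where the electronic energy does not.

The barriers in electronic energy are 15.0 kcal/mol for the methyl member and 18.3 kcal/mol for the dimethylcarbamoyl member, a gap of 3.3 kcal/mol with the methyl member as the lower.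

In free energy the calculation gives 28.6 kcal/mol for the methyl member and 32.0 kcal/mol for the dimethylcarbamoyl member; the methyl member's is the lower by 3.4 kcal/mol.

The change from electronic energy to free energy moves the methyl member's barrier by +13.6 kcal/mol and the dimethylcarbamoyl member's by +13.7 kcal/mol; the dimethylcarbamoyl member's barrier less the methyl member's makes a gap of +3.3 kcal/mol before the change and of +3.4 kcal/mol after, a move of 0.1 kcal/mol.

With 327 pairs of 313 reactions of this class counted, by size, the median move is 12.8 kcal/mol for a barrier and 0.6 kcal/mol for a gap, and eight gaps of ten move by 1.1 kcal/mol or less; among the 226 pairs with a called gap in electronic energy the order is the same in free energy for 196, the other way round for none and too close to call for 30; the count holds this pair too.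

Turning to a further pair of the class, the gap in electronic energy stands for the gap in free energy, give or take 1.1 kcal/mol in eight cases of ten; a barrier by itself moves by 12.8 kcal/mol in the median, at least twice as far as a gap (0.6 kcal/mol); these numbers leave aside how near the harmonic treatment comes to the truth.

Here the gap moves by 0.1 kcal/mol and so lies within the 1.1 kcal/mol that eight of ten keep; and the order stands: the lower barrier is the methyl member's in electronic energy and in free energy.

How often such an estimate holds was counted on some computed cases of the class; for further cases it may hold less often.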